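`COc1ccc([C:5]2=[CH:7][CH:9]=[CH:2][C@@H:1]2[SiH3:6])cc1`

Start with what the drawing shows around the carbons that react. C1 is the one saturated carbon of the ring, and it carries a silyl group, with three hydrogens on the silicon, and one hydrogen of its own. On one side of C1 stands C5, which carries the aryl group: a benzene ring with a methoxy group at the position opposite its link to C5. On the other side stands C2, which carries one hydrogen. The remaining ring carbons, C7 and C9, also carry one hydrogen each. The reactant, `COc1ccc([C:5]2=[CH:7][CH:9]=[CH:2][C@@H:1]2[SiH3:6])cc1`, is a ring of five carbons with two double bonds, and the aryl group sits on one of the double-bond carbons.

In the reaction the silyl group moves by one ring position, from C1 to its neighbour C2: Si6-C2 forms and Si6-C1 breaks in the same step. The double bonds of the ring shift with it. C1-C5 rises to a double bond and C9-C7 rises to a double bond, and C2-C9 drops to a single bond and C7-C5 drops to a single bond.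

The product, `COc1ccc([C:5]2=[CH:1][C@@H:2]([SiH3:6])[CH:9]=[CH:7]2)cc1`, is an isomer of the reactant and again a ring of five carbons with two double bonds. Its saturated carbon is now C2, which holds the silyl group and its one hydrogen. C1 keeps its hydrogen and has become a double-bond carbon. The aryl group stays on C5, with its methoxy group untouched, and C5 is still a double-bond carbon. In the product C1 stands between the carbon with the aryl group and the carbon with the silyl group, so these two are no longer neighbours. C7 and C9 keep their hydrogens.

A card of this reaction's class is counted over 43 reactions that we have computed ourselves, each with a path that joins its two ends; each is, as drawn, a [1,5]-sigmatropic shift of a silyl group around a cyclopentadiene ring; all of them are computed here along the path that moves the silyl group from the saturated ring carbon to the neighbouring ring carbon on the side away from the ring's other group, and start from a 5-(dimethylsilyl)cyclopentadiene with a group at position 1, a 5-silylcyclopentadiene with a group at position 1 or a 5-(trimethylsilyl)cyclopentadiene with a group at position 1; the card was counted without this reaction, of which the same holds. A barrier counts from the minimum at the reactant end of the path; all energies are electronic, at ωB97M-V/def2-TZVP//B3LYP-D3(BJ)/def2-SVP in the gas phase. The card's median barrier, 12.8 kcal/mol, serves as the estimate for this reaction; eight of ten of the card's barriers lie between 12.3 kcal/mol and 14.3 kcal/mol. With each member left out in turn, the median of the others misses its barrier by 0.7 kcal/mol on the mean and comes within two kcal/mol for 91% of them. For this reaction the calculation gives a barrier of 12.9 kcal/mol. That lies inside the span of the card's middle eight tenths. The estimate is 0.1 kcal/mol too low; this miss is smaller than the card's mean error, 0.7 kcal/mol. At the saddle point, for Si6-C2 the card's middle eight tenths run from 2.14 Å to 2.20 Å; the median of all, 2.15 Å, is the estimate; the calculated length, 2.13 Å, lies 0.02 Å from it; for Si6-C1 the card's middle eight tenths run from 2.14 Å to 2.19 Å; the median of all, 2.16 Å, is the estimate; the calculated length, 2.15 Å, lies 0.01 Å from it. As judged by how far its bonds have changed, the saddle point is central.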